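The groups on and next to the reacting atoms can be read straight off the drawing: `CC(C)[C:3]([C:6](C)=[O:4])=[C:9]=[O:7].C1C[C:1](=[O:10])C1>>CC(C)[C:3]1=[C:6](C)[O:4][C:1]2(CCC2)[O:10][C:9]1=[O:7]`. The step drawn here, read from left to right, is a [4+2] cycloaddition of an alpha-oxoketene with a carbonyl compound to a 1,3-dioxin-4-one.

In the left-hand molecule, C3 carries an isopropyl group and is joined to two further carbons, each with an oxygen. One is C6, the carbonyl carbon of an acetyl group, which bears a methyl group and the double-bonded O4. The other is C9, the central carbon of the ketene unit, double-bonded to both C3 and O7. The atoms O4, C6, C3 and C9 form an open chain. The second molecule is cyclobutanone, a four-membered carbon ring. Its carbonyl carbon C1 bears two ring methylene groups and the double-bonded O10.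

Two new bonds form, both to oxygen. O4-C1 joins the acetyl oxygen to the carbonyl carbon of cyclobutanone, and C9-O10 joins the ketene carbon to the oxygen of cyclobutanone. C1-O10 drops to a single bond, and so does O4-C6. C3-C9 also drops to a single bond, while C6-C3 rises to a double bond. O7 is drawn double-bonded to C9 on both sides of the arrow.

What is new in the product is a six-membered ring of C3, C6, O4, C1, O10 and C9. C1 now bears O4 and O10 and is the spiro atom shared with the four-membered ring. C9 is the carbonyl carbon of a ring ester, and the methyl and isopropyl groups stand on the two ends of the C6-C3 double bond.

Electronic energies in the gas phase, barriers from the separated molecules; both levels on geometries from B3LYP-D3(BJ)/def2-SVP. At B3LYP-D3(BJ)/def2-SVP this step's barrier is 2.9 kcal/mol, at B3LYP-D3(BJ)/def2-TZVP 8.0 kcal/mol: a move by +5.1 kcal/mol. In its class, 43 steps computed alike, the same change comes to +4.5 kcal/mol in the median and to between +3.7 kcal/mol and +5.3 kcal/mol in eight of ten: this step lies inside that span. The barrier at B3LYP-D3(BJ)/def2-SVP with the class's median added came within 0.8 kcal/mol of the barrier at B3LYP-D3(BJ)/def2-TZVP in eight of ten or more of these steps: allow for as much on a next step of the class. Tried on this step: 7.4 kcal/mol expected, 8.0 kcal/mol found at B3LYP-D3(BJ)/def2-TZVP: off by 0.6 kcal/mol, inside the allowance.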